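`COC[C:3](/[CH:1]=[N:7]/C)=[CH:6]/[O:5][SiH:2](C)C`

Si2 bears one hydrogen and two methyl groups and is bonded to O5, while N7 bears a methyl group and C3 a methoxymethyl group; C1 and C6 each bear one hydrogen. The reaction as drawn is `COC[C:3](/[CH:1]=[N:7]/C)=[CH:6]/[O:5][SiH:2](C)C>>COC/[C:3](=[CH:1]/[N:7](C)[SiH:2](C)C)[CH:6]=[O:5]`. As drawn, from left to right, this step is a 1,5-shift of a silyl group from oxygen to nitrogen. The reactant, `C/[N:7]=[CH:1]/[C:3](=[CH:6]\[O:5][SiH:2](C)C)COC`, is a silyl enol ether and an imine in one molecule. Its chain of reacting atoms runs from O5 through C6, C3 and C1 to N7, with double bonds between C6 and C3 and between C1 and N7. The product, `COC/[C:3]([CH:6]=[O:5])=[CH:1]/[N:7](C)[SiH:2](C)C`, is an aldehyde and a silylated enamine: C6 ends in a carbonyl group, and N7 is bonded to three partners, namely its methyl group, C1 and Si2. The N7-Si2 bond is new on the product side, and the O5-Si2 bond is gone. C6-O5 rises to a double bond, and C1-C3 rises to a double bond. N7-C1 drops to a single bond, and C3-C6 drops to a single bond. The comparison is of electronic energies in the gas phase; one set of geometries, optimised at B3LYP-D3(BJ)/def2-SVP, serves both levels; by reaction energy is meant the difference between the reactant and the product, each at its lowest located minimum. For this step the calculation gives a reaction energy of -0.6 kcal/mol at B3LYP-D3(BJ)/def2-SVP and of 1.2 kcal/mol at B3LYP-D3(BJ)/def2-TZVP; the shift is +1.8 kcal/mol; the two levels give the reaction energy opposite signs. Within the class, over 38 counted steps, the median shift is +1.5 kcal/mol, with eight of ten between +1.1 kcal/mol and +2.2 kcal/mol; this step is not among those counted; it lies inside that span. For a further step of this class, the class's rule gives that step's reaction energy at B3LYP-D3(BJ)/def2-TZVP as the one at B3LYP-D3(BJ)/def2-SVP plus 1.5 kcal/mol, give or take 0.7 kcal/mol, as far as that span reaches from the median; the margin is on the shift between the two levels alone, not on how accurate either level is. On this step: -0.6 kcal/mol plus 1.5 kcal/mol gives 0.9 kcal/mol; the value computed at B3LYP-D3(BJ)/def2-TZVP is 1.2 kcal/mol; the two values lie 0.3 kcal/mol apart, inside the margin; if the 1.5 kcal/mol is left out, the gap comes to 1.8 kcal/mol.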